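In the reaction `O=[N+]([O-])c1ccc([C:5]#[N+:6][CH2-:7])cc1.COC[C:2]#[CH:1]>>COC[C:2]1=[CH:1][CH2:7][N:6]=[C:5]1c1ccc([N+](=O)[O-])cc1`, C5 carries a para-nitrophenyl group and N6 stands between C5 and the methylene carbon C7. On the alkyne, C2 bears a methoxymethyl group and C1 is the terminal carbon. The step drawn here, read from left to right, is a 1,3-dipolar cycloaddition of a nitrile ylide to an alkyne. Two bonds form, C5-C2 and C7-C1. In `COC[C:2]1=[CH:1][CH2:7][N:6]=[C:5]1c1ccc([N+](=O)[O-])cc1` the atoms C1, C2, C5, N6 and C7 make up a ring of five, with C5-N6 and C2-C1 as double bonds.

The forecaster reasoned that the frontier gap to the alkyne would be small. It expected the para-nitrophenyl group on C5 to stabilise the dipole, and it reasoned that this would lift the barrier above that of the parent reaction. The methoxymethyl group on C2 was thought to leave the alkyne unactivated. The forecaster judged the regiochemistry drawn to carry no extra penalty. The forecaster expected a negative reaction energy from two new sigma bonds gained at the expense of one alkyne pi bond and the weak pi system of the ylide. The product should also keep a carbon-carbon double bond conjugated with the new imine.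

The first question is how high the barrier lies. The setting, unless another is named: electronic energy, ωB97M-V/def2-TZVP//B3LYP-D3(BJ)/def2-SVP, the gas phase, with a barrier measured from the separated molecules. The calculation finds a 4.9 kcal/mol barrier above the separated molecules, in electronic energy at ωB97M-V/def2-TZVP//B3LYP-D3(BJ)/def2-SVP in the gas phase. The blind forecast of 12.0 kcal/mol for the barrier in electronic energy above the separated molecules at ωB97M-V/def2-TZVP//B3LYP-D3(BJ)/def2-SVP in the gas phase turned out 7.1 kcal/mol too high.

The kinds of energy come next, in turn. With zero-point energy the series arrives at a 5.7 kcal/mol barrier above the separated molecules, in electronic energy with zero-point energy at ωB97M-V/def2-TZVP//B3LYP-D3(BJ)/def2-SVP in the gas phase. Enthalpy gives a 5.4 kcal/mol barrier above the separated molecules, in enthalpy at ωB97M-V/def2-TZVP//B3LYP-D3(BJ)/def2-SVP in the gas phase. The free energy of activation is the free-energy difference between the saddle point and the starting molecules in a chosen standard state. The harmonic treatment yields an 18.1 kcal/mol barrier above the separated molecules, in free energy (harmonic, 1 atm) at ωB97M-V/def2-TZVP//B3LYP-D3(BJ)/def2-SVP in the gas phase. The molar standard state gives a 16.3 kcal/mol barrier above the separated molecules, in free energy (harmonic, 1 M) at ωB97M-V/def2-TZVP//B3LYP-D3(BJ)/def2-SVP in the gas phase. The low-mode treatment after Grimme yields a 19.2 kcal/mol barrier above the separated molecules, in free energy (low modes after Grimme, 1 atm) at ωB97M-V/def2-TZVP//B3LYP-D3(BJ)/def2-SVP in the gas phase. Its molar counterpart is a 17.3 kcal/mol barrier above the separated molecules, in free energy (low modes after Grimme, 1 M) at ωB97M-V/def2-TZVP//B3LYP-D3(BJ)/def2-SVP in the gas phase.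

On the geometries optimised at B3LYP-D3(BJ)/def2-SVP, the saddle point's and those of the minima on both sides, the barrier in electronic energy above the separated molecules in the gas phase comes to 2.0 kcal/mol at B3LYP-D3(BJ)/def2-SVP, 4.1 kcal/mol at M06-2X/6-311+G(d,p), 3.6 kcal/mol at PBE0-D3(BJ)/def2-TZVP and 4.9 kcal/mol at ωB97M-V/def2-TZVP. Measured from the geometry's own level, from B3LYP-D3(BJ)/def2-SVP to M06-2X/6-311+G(d,p)//B3LYP-D3(BJ)/def2-SVP the barrier, counted from the separated molecules, rises by 2.1 kcal/mol; both barriers are in electronic energy in the gas phase. In the same comparison, from B3LYP-D3(BJ)/def2-SVP to PBE0-D3(BJ)/def2-TZVP//B3LYP-D3(BJ)/def2-SVP the barrier, counted from the separated molecules, rises by 1.6 kcal/mol; both barriers are in electronic energy in the gas phase.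

Solvent models come last, and acetonitrile first: at B3LYP-D3(BJ)/def2-SVP, in electronic energy, a conductor-like polarizable continuum model of acetonitrile in place of the gas phase raises the barrier, counted from the separated molecules, by 2.8 kcal/mol. By the other model, at B3LYP-D3(BJ)/def2-SVP, in electronic energy, the SMD (solvation model based on density) continuum model of acetonitrile in place of the gas phase raises the barrier, counted from the separated molecules, by 2.6 kcal/mol. Toluene comes next: at B3LYP-D3(BJ)/def2-SVP, in electronic energy, a conductor-like polarizable continuum model of toluene in place of the gas phase raises the barrier, counted from the separated molecules, by 1.5 kcal/mol. With its second model, at B3LYP-D3(BJ)/def2-SVP, in electronic energy, the SMD (solvation model based on density) continuum model of toluene in place of the gas phase raises the barrier, counted from the separated molecules, by 1.7 kcal/mol.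

The step ends at the ring. The calculation reports a reaction energy that comes to -93.0 kcal/mol between the minima at the two ends of the path, in electronic energy at ωB97M-V/def2-TZVP//B3LYP-D3(BJ)/def2-SVP in the gas phase. The geometry's own level returns a reaction energy that comes to -87.2 kcal/mol between the minima at the two ends of the path, in electronic energy at B3LYP-D3(BJ)/def2-SVP in the gas phase. The relaxed partners give a reaction energy that comes to -98.7 kcal/mol between the separate, relaxed molecules of the two sides, in electronic energy at ωB97M-V/def2-TZVP//B3LYP-D3(BJ)/def2-SVP in the gas phase. The blind forecast of -70.0 kcal/mol for the reaction energy in electronic energy between the separate, relaxed molecules of the two sides at ωB97M-V/def2-TZVP//B3LYP-D3(BJ)/def2-SVP in the gas phase turned out 28.7 kcal/mol too high.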